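Draw the diene as `Cl[C:6]1=[CH:4]C[CH:3]=[CH:9]1` and the groups around its reacting carbons can be read straight off. C3 and C4 are the two ends of the diene. Each carries one hydrogen, and the ring methylene links them. Chlorine sits on C6, an inner carbon of the diene right next to C4, and C9 next to C3 carries only hydrogen. The other partner is an aldehyde, and the oxazol-2-yl one shows the layout: `c1coc([CH:2]=[O:5])n1`. C2 holds a hydrogen, the double bond to O5 and the group that varies. O5 holds nothing else.

Put the two partners side by side and the whole change is drawn in `Cl[C:6]1=[CH:4]C[CH:3]=[CH:9]1.c1coc([CH:2]=[O:5])n1>>Cl[C:6]1=[CH:9][C@H:3]2C[C@@H:4]1[O:5][C@H:2]2c1ncco1`. C3-C2 forms and C4-O5 forms in the same step. The reacting atoms C2, O5, C4, C6, C9 and C3 make a ring of six atoms at the transition state. C2-O5 drops to a single bond, as do C3-C9 and C6-C4, and C9-C6 rises to a double bond. The oxazol-2-yl product is `Cl[C:6]1=[CH:9][C@H:3]2C[C@@H:4]1[O:5][C@H:2]2c1ncco1`: the methylene now bridges C3 and C4, oxygen and C2 form a second bridge, and chlorine stays on C6. All four members make and change these same bonds at the same labels.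

What differs is one group, and it sits directly on C2, the carbon that takes the new bond from C3. The four aldehydes are `[O:5]=[CH:2]c1ncco1`, `CCC[CH:2]=[O:5]`, `[O:5]=[CH:2]C1CCC1` and `CC(=O)OC[CH:2]=[O:5]`. In the oxazol-2-yl member, C2 is tied to the ring carbon that lies between the nitrogen and the oxygen of a five-membered ring with two double bonds. In the propyl and acetoxymethyl members, the atom on C2 is a methylene carbon. Propyl then runs on as a plain chain of carbons, whereas the acetoxymethyl group has an ester oxygen on that methylene. In the cyclobutyl member, the atom on C2 is a ring carbon with one hydrogen, joined to two further carbons of a four-membered ring. By the atom bound to C2, the set falls into three kinds: a ring carbon between two heteroatoms, two methylene carbons, and a branched ring carbon.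

What would a chemist predict from these drawings alone? The forecaster reasoned that a carbonyl would be a poor partner for this diene unless something made it electron-poor. It reasoned that the oxazol-2-yl group would pull electron density from C2 most strongly and would give the lowest barrier. The forecaster judged that the acetoxymethyl group would withdraw more weakly through its ester oxygen and would come second. The forecaster expected the propyl chain to push electrons in and to give a higher barrier than those two. The forecaster thought that cyclobutyl would donate as well and that its branching would add a further penalty against the diene, so it should stand highest.

Now for the energies: unless something else is named, an energy here is an electronic energy at ωB97M-V/def2-TZVP on geometries from B3LYP-D3(BJ)/def2-SVP in the gas phase and a barrier is counted from the separated molecules. The blind forecast that the barriers would rise in the order the oxazol-2-yl member, the acetoxymethyl member, the propyl member and the cyclobutyl member does not hold: in rising order of the barrier in electronic energy above the separated molecules at ωB97M-V/def2-TZVP//B3LYP-D3(BJ)/def2-SVP in the gas phase: the oxazol-2-yl member, 18.1 kcal/mol; the acetoxymethyl member, 19.6 kcal/mol; the cyclobutyl member, 20.9 kcal/mol; the propyl member, 22.9 kcal/mol. The spread comes out as a range of 4.8 kcal/mol between the lowest and the highest value of the barrier in electronic energy above the separated molecules at ωB97M-V/def2-TZVP//B3LYP-D3(BJ)/def2-SVP in the gas phase in the series. Beside it stands a range of 3.6 kcal/mol between the lowest and the highest value of the barrier in electronic energy above the separated molecules at B3LYP-D3(BJ)/def2-SVP in the gas phase in the series.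

Next, take a ruler to the two new bonds at the transition state. For the carbon-carbon bond, in rising order of the length of C3-C2 at the transition state: the acetoxymethyl member, 1.97 Å, and the propyl member, 1.98 Å, and the cyclobutyl member, 1.99 Å, about the same; the oxazol-2-yl member, 2.04 Å. On the carbon-oxygen side, the optimised structures have C4-O5 at 2.06 Å at the transition state of the acetoxymethyl member and C4-O5 at 2.04 Å at the transition state of the propyl member. The remaining two have C4-O5 at 2.02 Å at the transition state of the cyclobutyl member and C4-O5 at 1.95 Å at the transition state of the oxazol-2-yl member.

Distances alone leave open how much of the bond making has happened, and bond orders speak to that. Here bond orders are Wiberg bond orders in the IAO basis, at B3LYP-D3(BJ)/def2-SVP. The transition state is central in all four members. On average the two forming bonds stand at 48% of their change in bond order at the transition state of the oxazol-2-yl member, and on average the two forming bonds stand at 45% of their change in bond order at the transition state of the acetoxymethyl member. For the two remaining aldehydes, on average the two forming bonds stand at 46% of their change in bond order at the transition state of the propyl member, and on average the two forming bonds stand at 46% of their change in bond order at the transition state of the cyclobutyl member.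

How evenly do the two new bonds change? In rising order of the synchronicity at the transition state: the acetoxymethyl member, 0.83, and the propyl member, 0.84, and the cyclobutyl member, 0.86, about the same; the oxazol-2-yl member, 0.95. For the aldehyde with the five-membered heterocycle, C3-C2 and C4-O5 are about equally far along at the transition state of the oxazol-2-yl member.

Now the reaction energies. In rising order of the reaction energy in electronic energy between the separate, relaxed molecules of the two sides at ωB97M-V/def2-TZVP//B3LYP-D3(BJ)/def2-SVP in the gas phase: the acetoxymethyl member, -14.3 kcal/mol; the oxazol-2-yl member, -12.8 kcal/mol, and the cyclobutyl member, -12.4 kcal/mol, about the same; the propyl member, -11.2 kcal/mol. Does the reaction energy go along with the barrier here?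

Among the four members, in four of the five pairs that differ in both, the lower barrier in electronic energy above the separated molecules at ωB97M-V/def2-TZVP//B3LYP-D3(BJ)/def2-SVP in the gas phase goes with the lower reaction energy between the separate, relaxed molecules of the two sides, in the other one with the higher; in one further pair the barrier differs though the reaction energy does not.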